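Look at `C1C[CH2:1]/[C:4]1=[O+:9]\[O-:2]>>C1C[CH:1]=[C:4]1[O:9][OH:2]` and the eye goes straight to the charged end oxygen O2 and to the ring hydrogen H1 on C1. As drawn, from left to right, this step is a 1,4-shift of a hydrogen from the syn alkyl group of a carbonyl oxide to its end oxygen. The ring has four atoms: C4, C1 and two further methylene carbons. O9 sits on C4 and carries the formal positive charge, and O2 sits on O9 and carries the formal negative one. As drawn, H1-C1 breaks, H1-O2 forms, C1-C4 rises to a double bond and C4-O9 drops to a single bond. The product is a hydroperoxide on a four-membered ring alkene.

What can a chemist say from that drawing alone, with no computer at hand? The forecaster reasoned that O2 would pluck H1 from C1. The forecaster judged this shift moderately demanding, with the hydrogen coming along a bent path off a saturated carbon that it mistakenly took to be unactivated, though C1 is α to the C=O of the carbonyl oxide. It reasoned that the ring would lock C1 on the same side as O2, so no penalty for turning would be paid. The forecaster argued that a double bond inside the four-membered ring would make the reaction give up less energy, and that this would push the barrier up. The forecaster concluded that the barrier should come from those two effects set against each other.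

The forecaster pictured H1 roughly midway between C1 and O2 at the top of the climb. It reasoned that the forming bond to oxygen should be shorter and stronger than the breaking bond to carbon, so H1 should sit slightly closer to O2 in fractional stretch. It expected a distance for each of the two bonds on that picture, with H1-C1 stretched and H1-O2 still forming. The forecaster concluded that the transition state should be central, with both bonds half-changed and the reaction only mildly downhill.

Now for the height of the climb. For what comes next, barriers are counted from the minimum at the reactant end of the path; unless something else is named they are given in electronic energy, in the gas phase, at ωB97M-V/def2-TZVP//B3LYP-D3(BJ)/def2-SVP. The calculation gives a barrier in electronic energy above the minimum at the reactant end of the path at ωB97M-V/def2-TZVP//B3LYP-D3(BJ)/def2-SVP in the gas phase that comes to 19.4 kcal/mol. The blind forecast of 21.0 kcal/mol for the barrier in electronic energy above the minimum at the reactant end of the path at ωB97M-V/def2-TZVP//B3LYP-D3(BJ)/def2-SVP in the gas phase came out 1.6 kcal/mol too high, which counts as a hit. For the step as a whole there is a reaction energy of -19.1 kcal/mol in electronic energy between the minima at the two ends of the path at ωB97M-V/def2-TZVP//B3LYP-D3(BJ)/def2-SVP in the gas phase.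

What does the top of the climb look like? The optimised structure has a single imaginary frequency of 1494i cm-1, and the path has a single stage. H1-O2 makes up 63% of the stretching of the two forming and breaking bonds in the imaginary mode, and H1-C1 makes up 37% of the stretching of the two forming and breaking bonds in the imaginary mode.

Take the bond being given up, which starts with H1-C1 at 1.10 Å at the reactant end of the path. Next comes H1-C1 at 1.34 Å at the transition state, and the forecast of 1.33 Å for H1-C1 came out 0.01 Å too short, which counts as a hit. Turning to the bond being made, the computed structure has H1-O2 at 1.41 Å, and the forecast of 1.27 Å for H1-O2 came out 0.14 Å too short. The finished hydroperoxide has H1-O2 at 0.97 Å at the product end of the path.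

Distances tell a bench chemist only part of it, so bonding and charge come next. Here charges are IAO charges and bond orders are Wiberg bond orders in the IAO basis, at B3LYP-D3(BJ)/def2-SVP. The two bonds to the moving atom carry a bond order of 0.51 for H1-C1 at the transition state and a bond order of 0.36 for H1-O2. The carbon and oxygen frame has a bond order of 1.29 for C1-C4 and a bond order of 1.34 for C4-O9. The moving atom carries a charge of 0.16 e on H1 at the reactant end of the path and then a charge of 0.24 e on H1 at the transition state. The oxygen taking it carries a charge of -0.46 e on O2 at the reactant end of the path and then a charge of -0.40 e on O2 at the transition state. The carbon giving it up carries a charge of -0.28 e on C1 at the reactant end of the path and then a charge of -0.33 e on C1 at the transition state.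

How far have the two bonds come at the top? H1-C1 stands at 45% of its change in bond order, and H1-O2 stands at 41% of its change in bond order. The two forming and breaking bonds have made 43% of their change in bond order on average. At the transition state, H1-C1 and H1-O2 are about equally far along. The blind forecast that the transition state would be central holds: the saddle point is central.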